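Start with what hangs on the atoms that react. The first partner, `c1[cH:1][n:4][n:3][cH:7]n1`, is a six-membered ring of three nitrogens and three carbons, with no substituent on it. C1 carries one hydrogen and sits next to N4. C7 carries one hydrogen and sits next to N3, and N3 and N4 are bonded to each other. C7 also has the third ring nitrogen beside it, and C1 has the remaining ring carbon beside it. The second partner, `[CH:5]#[C:8]Cc1cccnc1`, is a pyridine ring with a methylene group leading to a terminal alkyne. C5 is the alkyne end and carries one hydrogen; C8 is the inner alkyne carbon and carries the methylene group, with the pyridine ring behind it.

Written out, the reaction is `c1n[cH:7][n:3][n:4][cH:1]1.c1cncc(C[C:8]#[CH:5])c1>>c1cncc(C[c:8]2[cH:1]cn[cH:7][cH:5]2)c1.[N:4]#[N:3]`. The step drawn here, read from left to right, is a Diels-Alder reaction of a triazine or pyridazine with an alkyne in which dinitrogen leaves in the same kinetic step. From the saddle point the path followed at this level leads down to the aromatic ring and dinitrogen; at the bicyclic adduct's geometry, far below the saddle point, it crosses a nearly flat shelf, falling only a little, without stopping at a minimum: on this path cycloaddition and loss of dinitrogen are one step.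

Reading the two sides of the drawing, two bonds form, C1-C8 and C7-C5, and two break, C1-N4 and N3-C7. N3 and N4 leave as dinitrogen. The new pyridine ring keeps the old ring's third nitrogen, bonded to C7, and its remaining carbon, bonded to C1. The methylene group stays on C8, which stands across the new ring from that nitrogen. The drawing leaves open where the barrier stands on the way and in what order these four bonds move.

For the energies, what follows is electronic energy at B3LYP-D3(BJ)/def2-SVP in the gas phase, with each barrier counted from the complex of the two partners, wherever nothing else is named. For the bonds, bond orders are Wiberg bond orders in the IAO basis and charges are IAO charges.

Now follow the path from the reactant end. Where does the transition state lie? The transition state is reached at 14% of the stretch of the path in which the bonds change. The atoms to watch there are C1 and C7, each with one new partner and one old one: the point at 14% of the stretch of the path in which the bonds change has an electronic energy at B3LYP-D3(BJ)/def2-SVP in the gas phase of 28.0 kcal/mol above the complex of the two partners, with 2.23 Å for C1-C8 (bond order 0.31), 2.11 Å for C7-C5 (0.37), 1.38 Å for C1-N4 (1.28), 1.39 Å for N3-C7 (1.22). For the climb to the saddle point the calculation finds a 28.0 kcal/mol barrier at B3LYP-D3(BJ)/def2-SVP in the gas phase, in electronic energy, above the complex of the two partners. Beside it stands a 29.5 kcal/mol barrier at ωB97M-V/def2-TZVP//B3LYP-D3(BJ)/def2-SVP in the gas phase, in electronic energy, above the complex of the two partners.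

How far have the four bonds moved at the transition state? At the transition state the four forming and breaking bonds stand, on average, at 20% of their change in bond order; under 40% counts as early and over 60% as late, so it is early; the per cent of the stretch measures something else, the place on the way. Of the two ring bonds that break, N3-C7 and C1-N4 are about equally far along at the transition state.

Do the bonds change together or one after the other? Along the path C7-C5 and C1-C8 change together, and along the path C1-N4 and N3-C7 change together. Set the new pair against the old pair: along the path C1-N4 lags behind C1-C8, and along the path C7-C5 changes before N3-C7. Take C1 with its bonds to C8 and N4: C1-C8 reaches half of its change at 27% of the stretch of the path in which the bonds change, and C1-N4 reaches half of its change at 71% of that stretch. C7 is the same kind of atom: C7-C5 reaches half of its change at 24% of that stretch, and N3-C7 reaches half of its change at 71% of that stretch. The path runs in two stages through a single transition state, with no minimum between them.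

Look again at the four bonds on C1 and C7: the point at 75% of the stretch of the path in which the bonds change has an electronic energy at B3LYP-D3(BJ)/def2-SVP in the gas phase of 24.0 kcal/mol below the complex of the two partners, with 1.47 Å for C1-C8 (bond order 1.09), 1.47 Å for C7-C5 (1.11), 1.76 Å for C1-N4 (0.61), 1.77 Å for N3-C7 (0.60). At 75% of that stretch the path is not yet at its end: the energy there lies 69.0 kcal/mol above the minimum at the product end of the path. Over the full path the calculation gives a reaction energy of -93.0 kcal/mol at B3LYP-D3(BJ)/def2-SVP in the gas phase, in electronic energy, between the minima at the two ends of the path.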